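What do the drawn structures say before any number is asked for? The starting molecule is `Brc1ccc([C@H:5]([CH:9]=[CH2:3])[O:1][C:6]#[N:7])cc1`. The carbon C5 bears three groups: a bromophenyl ring, a vinyl group made of C9 and C3, and the oxygen O1. That oxygen carries the cyano group, C6 triply bonded to N7. The terminal methylene C3 and the nitrogen N7 are the two loose ends of a chain that runs C3, C9, C5, O1, C6, N7.

Which bonds have to change? N7-C3 forms. O1-C5 breaks. C5-C9 rises to a double bond, and C9-C3 drops to a single bond. On the heteroatom side O1-C6 rises to a double bond and C6-N7 drops from a triple to a double bond, so an isocyanate group appears at C3. The whole event reads `Brc1ccc([C@H:5]([CH:9]=[CH2:3])[O:1][C:6]#[N:7])cc1>>Brc1ccc(/[CH:5]=[CH:9]\[CH2:3][N:7]=[C:6]=[O:1])cc1`. At the transition state the reacting atoms form a ring of six atoms.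

Where is the fork? The changing bonds are identical in both paths. What differs is the geometry of the alkene in the product. The Z-alkene path ends at `O=C=NC/C=C\c1ccc(Br)cc1`, the E-alkene path at `O=C=NC/C=C/c1ccc(Br)cc1`.

What would one say from the structures alone? The forecaster pictured a chair-like ring in which the position of the aryl group on the benzylic carbon would fix the alkene geometry. It reasoned that the aryl group would sit pseudo-equatorial on the way to the E-alkene, turned outward from the cyanate arm. It thought that the aryl group would have to sit pseudo-axial on the way to the Z-alkene, pressed against the bridging cyanate fragment. The forecaster assumed that the electronic side of the event would be the same for both paths. The forecaster argued that the aryl ring could stay coplanar with the growing double bond in the E arrangement, and that it would be twisted out of plane in the Z arrangement. The forecaster expected that the E-alkene path would have the lower barrier.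

An energy needs its convention stated: unless something else is named, an energy here is an electronic energy at ωB97M-V/def2-TZVP on geometries from B3LYP-D3(BJ)/def2-SVP in the gas phase, and a barrier is counted from the reactant at its lowest located minimum. On the question of which barrier stands where, the blind forecast that the E-alkene path would have the lower barrier holds: the barrier in electronic energy above the reactant at its lowest located minimum at ωB97M-V/def2-TZVP//B3LYP-D3(BJ)/def2-SVP in the gas phase on the Z-alkene path, 18.1 kcal/mol, is higher than that on the E-alkene path, 14.7 kcal/mol. The blind forecast of 3.5 kcal/mol for the gap by which the E-alkene path would lie below the other, both barriers taken in electronic energy above the reactant at its lowest located minimum at ωB97M-V/def2-TZVP//B3LYP-D3(BJ)/def2-SVP in the gas phase, came out 0.1 kcal/mol too large, which counts as a hit.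

What is the verdict of the calculation itself? In the optimised saddle points, the barrier in electronic energy above the reactant at its lowest located minimum at ωB97M-V/def2-TZVP//B3LYP-D3(BJ)/def2-SVP in the gas phase of the E-alkene path lies 3.4 kcal/mol below that of the Z-alkene path. By that measure the E-alkene path is favoured over the Z-alkene path, of the paths computed.

What sets the two transition states apart, if anything? Words on bonds and charges need a definition: by bond order is meant the Wiberg bond order in the IAO basis, by charge the IAO charge, at B3LYP-D3(BJ)/def2-SVP. As to position along the path, the transition state is early in both paths. Which of the two drawn bond changes has come further? On the one side O1-C5 is further along than N7-C3 at the Z-alkene transition state, and on the other O1-C5 is further along than N7-C3 at the E-alkene transition state. Looking atom by atom, the two paths are about the same in the share of its change in bond order that N7-C3 has made, the share of its change in bond order that O1-C5 has made, the charge on N7, the charge on O1, the charge on C5 and the charge on C3, all at the transition state.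

Do the product sides differ? For the two isocyanates, the reaction energy in electronic energy between the separate, relaxed molecules of the two sides at ωB97M-V/def2-TZVP//B3LYP-D3(BJ)/def2-SVP in the gas phase on the E-alkene path, -28.9 kcal/mol, is lower than that on the Z-alkene path, -27.3 kcal/mol.

How does the comparison look at the level of the geometries? There, the barrier in electronic energy above the reactant at its lowest located minimum at B3LYP-D3(BJ)/def2-SVP in the gas phase on the Z-alkene path, 11.8 kcal/mol, is higher than that on the E-alkene path, 9.1 kcal/mol.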